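`O=c1o[cH:1][cH:3][cH:6][c:7]1Cl.COB(OC)[C:4]#[CH:2]>>COB(OC)[C:4]1=[CH:2][C@@:7]2(Cl)C(=O)O[C@@H:1]1[CH:3]=[CH:6]2`

`O=c1o[cH:1][cH:3][cH:6][c:7]1Cl.[CH:2]#[CH:4]>>O=C1O[C@@H:1]2[CH:3]=[CH:6][C@@:7]1(Cl)[CH:2]=[CH:4]2`

The pair shown is made of two reactions of a single class: from left to right as drawn, a Diels-Alder reaction of a 2-pyrone with an alkyne each time.

Both reactions begin from one and the same left-hand molecule, `O=c1o[cH:1][cH:3][cH:6][c:7]1Cl`: a ring of six atoms, made up of the ring oxygen, the carbonyl carbon and the four carbons C1, C3, C6 and C7, with chlorine on C7 and the ring oxygen bonded to C1. Its partner on the left-hand side is an alkyne with the triple bond C2-C4: `[CH:2]#[C:4]B(OC)OC` in the dimethoxyboryl member, `[CH:2]#[CH:4]` in the hydrogen member. The right-hand side of each reaction is a single molecule, `COB(OC)[C:4]1=[CH:2][C@:7]2(Cl)[CH:6]=[CH:3][C@H:1]1OC2=O` in the dimethoxyboryl member and `O=C1O[C@H:1]2[CH:4]=[CH:2][C@:7]1(Cl)[CH:6]=[CH:3]2` in the hydrogen member. Each is a bicyclic molecule with C1 and C7 as bridgeheads, joined by three bridges: C2 and C4; C3 and C6; and the ring oxygen with the carbonyl carbon. Two bonds form in both members, C7-C2 and C1-C4, and no pair of atoms bonded on the left-hand side stands unbonded on the right. C2-C4 is a double bond on the right-hand side. With the ring drawn in alternating bonds, C6-C3 rises to a double bond, while C7-C6 and C3-C1 each drop to a single bond. The one group that is changed stands on C4: a dimethoxyboryl group, bonded through boron, in the dimethoxyboryl member, and a hydrogen atom in the hydrogen member. On the left-hand side it sits on an alkyne carbon, an atom whose bonds change; on the right-hand side it sits on that same atom C4, which carries the new bond C1-C4 and the double bond to C2.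

Two reaction energies within 1.0 kcal/mol of each other are too close to call; otherwise the more negative one is named as the lower; gas phase and electronic energy are common to the four reaction energies; at neither level is a structure relaxed again: reactants and products stand as optimised at B3LYP-D3(BJ)/def2-SVP; a reaction energy is, for both members, the difference between the separate, relaxed molecules of the two sides, left-hand side subtracted from right-hand side.

At B3LYP-D3(BJ)/def2-SVP, -32.8 kcal/mol is computed as the reaction energy of the dimethoxyboryl member, -36.8 kcal/mol as that of the hydrogen member; the hydrogen member's reaction energy is the lower of the two, by 4.0 kcal/mol.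

At ωB97M-V/def2-TZVP the dimethoxyboryl member shows a reaction energy of -34.9 kcal/mol, the hydrogen member one of -39.1 kcal/mol, so that the hydrogen member lies 4.2 kcal/mol lower.

The difference, the hydrogen member's reaction energy less the dimethoxyboryl member's, is itself a reaction energy: that of a formal exchange, the hydrogen member's reaction run forwards and the dimethoxyboryl member's run backwards.

The step from B3LYP-D3(BJ)/def2-SVP to ωB97M-V/def2-TZVP changes the reaction energy of the dimethoxyboryl member by -2.1 kcal/mol and that of the hydrogen member by -2.3 kcal/mol; with its sign, the difference is -4.0 kcal/mol before and -4.2 kcal/mol after the change, 0.2 kcal/mol apart.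

The count for this class covers 533 pairs built from 315 reactions: this change of level shifts a reaction energy by 1.9 kcal/mol and the difference within a pair by 0.4 kcal/mol, median sizes; in eight pairs out of ten the difference changes by at most 0.9 kcal/mol; 414 pairs can be ranked at B3LYP-D3(BJ)/def2-SVP, and at ωB97M-V/def2-TZVP the ranking is unchanged in 391, reversed in none and lost, as too close, in 23; this pair is part of that count.

In the case of one more pair from this class, take the difference as it stands at B3LYP-D3(BJ)/def2-SVP and use that value at ωB97M-V/def2-TZVP: eight pairs out of ten stay within 0.9 kcal/mol; the ranking is kept in 391 of 414 ranked pairs; the 0.4 kcal/mol of a difference compares with 1.9 kcal/mol for a reaction energy on its own: at least double; the counts compare one setting with the other and give no verdict on either level.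

Held against that rule, this pair's difference changes by 0.2 kcal/mol, within the rule's 0.9 kcal/mol; the ranking is the same both times: the hydrogen member lies lower at B3LYP-D3(BJ)/def2-SVP and at ωB97M-V/def2-TZVP.

How often such an estimate holds was counted on some computed cases of the class; for further cases it may hold less often.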